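Cyanomethyl member: `N#CC[S@:2]([S:9][CH3:7])=[O:1]>>[CH2:7]=[S:9].N#CC[S:2][OH:1]`. 2-pyridyl member: `c1ccc([S@:2]([S:9][CH3:7])=[O:1])nc1>>[CH2:7]=[S:9].c1ccc([S:2][OH:1])nc1`. As drawn, from left to right, either reaction is a syn elimination of a thiosulfinate over five centres, giving a thiocarbonyl compound and a sulfenic acid.

Same in both: the reacting core. Each reactant is a thiosulfinate whose sulfinyl sulfur S2 carries the oxygen O1, the sulfur S9 and one further group. S9 in turn carries a methyl group with carbon C7, and H7 is one of that group's three hydrogens. In both reactions, H7-O1 forms, H7-C7 breaks and S9-S2 breaks. As drawn, C7-S9 rises to a double bond and S2-O1 drops to a single bond. O1, S2, S9, C7 and H7 are the reacting atoms, and at the transition state they form a ring of five atoms.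

The one change is the further group on S2, directly on an atom whose bond to S9 breaks. The group itself holds none of the reacting atoms. In the cyanomethyl member it is a methylene carbon bonded to S2 and bearing a cyano group. In the 2-pyridyl member it is a pyridine ring, bonded to S2 through the ring carbon next to the ring nitrogen. Both reactions give thioformaldehyde, built on C7 and S9. The other product is a sulfenic acid: the former H7 sits on O1, O1 on S2, and S2 still bears the group of its member.

Two barriers that lie 1.0 kcal/mol or less apart count as too close to call; a barrier means, for both members, the height above the reactant at its lowest located minimum; both kinds of energy are asked on one set of geometries, optimised at B3LYP-D3(BJ)/def2-SVP, with the harmonic frequencies from there; the numbers compared are barriers at B3LYP-D3(BJ)/def2-SVP in the gas phase; a free energy here means 298.15 K and an ideal gas at 1 atm for every molecule.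

The cyanomethyl member's barrier stands at 18.9 kcal/mol and the 2-pyridyl member's at 16.6 kcal/mol in electronic energy; the 2-pyridyl member's is the lower by 2.3 kcal/mol.

The cyanomethyl member comes to a barrier of 15.5 kcal/mol in free energy, the 2-pyridyl member to one of 13.8 kcal/mol: the 2-pyridyl member has the lower one, by 1.7 kcal/mol.

From electronic energy to free energy the cyanomethyl member's barrier moves by -3.4 kcal/mol and the 2-pyridyl member's by -2.8 kcal/mol: the gap (the 2-pyridyl member's barrier less the cyanomethyl member's) goes from -2.3 kcal/mol to -1.7 kcal/mol and so moves by 0.6 kcal/mol.

Across 64 counted pairs of 51 reactions in this class, the same change of the kind of energy moves a barrier by 3.3 kcal/mol in the median and a pair's gap by 0.4 kcal/mol, sizes without sign; eight of ten gaps move by 0.7 kcal/mol or less; 32 of the pairs have a gap that is called in electronic energy: in free energy the order is kept in 23 of these, turned round in none and too close to call in 9; this pair is among those counted.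

If a further pair of this class is in question, the estimate of the gap in free energy is the gap in electronic energy, to within 0.7 kcal/mol in eight cases of ten; a single barrier is another matter: its median move, 3.3 kcal/mol, is at least twice the gap's, 0.4 kcal/mol; what is counted is how the change of the kind of energy carries through a pair, not the error of the harmonic treatment.

For this pair the gap's move is 0.6 kcal/mol: within the 0.7 kcal/mol of eight in ten; and the order stands: the lower barrier is the 2-pyridyl member's in electronic energy and in free energy.

How often such an estimate holds was counted on some computed cases of the class; for further cases it may hold less often.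

Oxidised sulfur needs a larger basis than def2-SVP. B3LYP-D3(BJ)/def2-SVP puts the electronic barriers too low: on the same geometries ωB97M-V/def2-TZVP gives 29.5 kcal/mol for the cyanomethyl member and 28.0 kcal/mol for the 2-pyridyl member.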